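The forecaster reasoned that this rearrangement would turn on the carbon-oxygen bond at the carbon bearing the hydroxyl group. It reasoned that the hydroxyl group would support a developing positive charge at that carbon, and that the loss of the oxygen would drive the other changes. The forecaster pictured the methyl group shifting to the carbon next door, and it thought that the nitrogen would capture the centre left behind. For the barrier the forecaster argued in two directions. The departure of the oxygen should be made easier by the hydroxyl group, and the nitrogen should serve as a good internal nucleophile. Against this, the forecaster judged that a methyl group bridging two neighbouring carbons, with the nitrogen bending round and the oxygen departing, would give poor overlap. A gas-phase rearrangement of several bonds at once was therefore expected to cost a great deal of energy. On geometry, the forecaster expected the carbon-oxygen bond to be stretched substantially at the saddle point, since it thought that the cation would form first. The migrating methyl group was expected to sit roughly between its two carbons. The forecaster concluded that the transition state would be central, although it expected the product to lie below the reactant.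

The structures themselves can be read as follows. The reactant is `[H]/[N:4]=[CH:9]/[O:7][C@H:6](O)[CH2:3][CH3:8]` and the product is `O[C@H:6]([CH3:8])[CH2:3][NH:4][CH:9]=[O:7]`. In the reactant C6 carries a hydroxyl group, the oxygen O7 and the methylene carbon C3, and C3 carries the methyl carbon C8. Between reactant and product C8-C3 breaks and C6-O7 breaks, while C8-C6 forms and C3-N4 forms. In the drawn structures C9-O7 rises to a double bond and N4-C9 drops to a single bond. The reacting atoms form a ring of six atoms at the transition state.

For the two breaking bonds the calculation gives a C8-C3 distance of 1.53 Å in the reactant as the data set optimised it and a C6-O7 distance of 1.47 Å. For the two forming bonds it gives a C8-C6 distance of 1.53 Å in the product as the data set optimised it and a C3-N4 distance of 1.47 Å. At the saddle point the calculation gives 2.07 Å for C8-C3 and 2.12 Å for C6-O7 and 2.13 Å for C8-C6 and 2.10 Å for C3-N4 at the transition state.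

Distances alone do not say what share of its change each bond has made, and for that a definition is needed: the bond orders are of Wiberg's kind, in the IAO basis and the charges are IAO charges, at B3LYP-D3(BJ)/def2-SVP on the data set's geometries. On the two breaking bonds: C8-C3 has made 60% of its change in bond order at the transition state, and C6-O7 has made 74% of its change in bond order. On the two forming bonds: C8-C6 has made 34% of its change in bond order, and C3-N4 has made 31% of its change in bond order. The calculation also gives a comparison for the methyl carbon's two bonds: C8-C3 is further along than C8-C6 at the transition state. For the four bonds as a group, on average the four forming and breaking bonds stand at 50% of their change in bond order at the transition state. In the part of the ring that joins N4 to O7 the calculation gives C9-O7 with a bond order of 1.42 and N4-C9 with a bond order of 1.58. The charge on the departing oxygen is given by the calculation as -0.37 e on O7 in the reactant as the data set optimised it and -0.55 e on O7 at the transition state. For the carbon that bears the hydroxyl group it gives 0.28 e on C6 in the reactant as the data set optimised it and 0.25 e on C6 at the transition state.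

The question of height needs a convention: unless something else is named, an energy here is an electronic energy at B97-D3/def2-mSVP in the gas phase, and a barrier is counted from the reactant as the data set optimised it. The energies at B97-D3/def2-mSVP are those of the data set of Grambow, Pattanaik and Green; the set checked that the motion of the imaginary mode fits the bonds that change and reports no path followed down from the saddle point; bond orders, charges and any energy named at B3LYP-D3(BJ)/def2-SVP are ours, on the data set's geometries. The data set lists this step in the opposite direction: the side told here as the reactant is the one that it lists as the product, and the barrier told here is counted from the data set's own energies of the saddle point and of that side. The calculation gives a 67.9 kcal/mol barrier in electronic energy at B97-D3/def2-mSVP in the gas phase (above the reactant as the data set optimised it). For the balance of the two sides it gives a reaction energy in electronic energy at B97-D3/def2-mSVP in the gas phase (between the two sides as the data set optimised them) that comes to -18.9 kcal/mol. The way back shows an 86.7 kcal/mol reverse barrier in electronic energy at B97-D3/def2-mSVP in the gas phase (above the product as the data set optimised it).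

The verdicts can now be taken item by item. On the barrier: the blind forecast of 65.0 kcal/mol for the barrier in electronic energy at B97-D3/def2-mSVP in the gas phase (above the reactant as the data set optimised it) was 2.9 kcal/mol too low. On the breaking carbon-oxygen bond: the blind forecast of 2.05 Å for C6-O7 at the transition state was 0.07 Å too short, which counts as a hit. On the forming bond of the methyl group: the forecast of 2.10 Å for C8-C6 was 0.03 Å too short, which counts as a hit. On the position of the saddle point: the blind forecast that the transition state would be central holds: the saddle point is central.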